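Look at the drawing, `C=[C:8]=[C:6](N)/[N:1]=[CH:5]\C>>C=[C:8]1[C:6](N)=[N:1][CH:5]1C`: C6 carries an amino group, C5 carries a methyl group and one hydrogen, and C8 carries a terminal methylene through a double bond. What changes in this step is this: a carbon-carbon bond forms, a carbon-nitrogen single bond becomes a double bond, a carbon-carbon double bond becomes a single bond and a carbon-nitrogen double bond becomes a single bond; the class of this step holds steps that start from one molecule, taken from a public data set and computed anew, that share one pattern of such changes with it. Membership goes by the changing bonds and by which of them share an atom, not by what else the molecule bears; the largest member has 10 non-hydrogen atoms. What is your reactant, then? It is one open chain: an allene with C8 as its central carbon and C6 as one of its ends, and C6 is tied through a single bond to N1, the nitrogen of an imine whose carbon is C5. Now walk the chain: C5, N1, C6, C8. Which atoms can meet? C5 and C8, the two ends of that run of four atoms. C5-C8 forms as the new bond. C6-C8 drops to a single bond, C6-N1 rises to a double bond, and C5-N1 drops to a single bond. What do you have in the product? A new four-membered ring of C5, N1, C6 and C8, with its carbon-nitrogen double bond at C6-N1. In that ring C5 bears the methyl group and the hydrogen, C6 bears the amino group, and C8 bears the exocyclic methylene. Both barriers are electronic energies in the gas phase, counted from the minimum at the reactant end of the path, on geometries from B3LYP-D3(BJ)/def2-SVP. This step's barrier is 30.7 kcal/mol at M06-2X/def2-TZVP and 28.1 kcal/mol at ωB97M-V/def2-TZVP: it moves by -2.6 kcal/mol. The class's own record, 289 steps computed alike: a median move of -2.1 kcal/mol, eight of ten from -2.8 kcal/mol to -1.5 kcal/mol: this step lies inside that span. For a next step of this class computed alike, add the class's median to its barrier at M06-2X/def2-TZVP and allow 0.7 kcal/mol either way for the barrier at ωB97M-V/def2-TZVP: it held in eight of ten or more of these steps. Left as it stands, this step's 30.7 kcal/mol at M06-2X/def2-TZVP lies 2.6 kcal/mol from its barrier at ωB97M-V/def2-TZVP; the class's median added gives a sum of 28.6 kcal/mol, 0.5 kcal/mol away: within the allowance. This step is itself among the 289 steps counted.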